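Take the step as drawn, `[CH:7]#[N+:3][CH2-:6].C/[CH:9]=[CH:4]/Sc1ccccc1>>C[C@H:9]1[CH2:6][N:3]=[CH:7][C@@H:4]1Sc1ccccc1`, and start with the groups on the reacting atoms: C4 carries a sulfur that bears a phenyl ring, C9 carries a methyl group, C7 carries one hydrogen, and C6 is a methylene end. As drawn, from left to right, this step is a 1,3-dipolar cycloaddition of a nitrile ylide to an alkene. What is each molecule? The ylide is a chain of three heavy atoms, C7, N3 and C6, with a triple bond from C7 to N3, a formal positive charge on N3 and a formal negative charge on C6. The alkene is an open chain with its double bond between C9 and C4. Which bonds must change? Two bonds form, C7-C4 and C6-C9, and C4-C9 drops to a single bond. What is new in the product? You now have an uncharged five-membered ring, closed through the two new bonds, with its one double bond between N3 and C7. C4 and C9 are saturated ring carbons and new stereocentres, bearing the sulfur group and the methyl group respectively. On geometries from B3LYP-D3(BJ)/def2-SVP throughout: electronic energies in the gas phase, with barriers from the separated molecules. The barrier of this step: 8.1 kcal/mol at M06-2X/def2-TZVP; 7.6 kcal/mol at ωB97M-V/def2-TZVP; the move, -0.5 kcal/mol. The class's own record, 105 steps computed alike: a median move of -0.2 kcal/mol, eight of ten from -0.5 kcal/mol to +0.1 kcal/mol: this step lies at the lower edge of that span. In the median the class hardly moves, by -0.2 kcal/mol: what matters is the allowance; for a next step computed alike expect the barrier at ωB97M-V/def2-TZVP within 0.3 kcal/mol of its barrier at M06-2X/def2-TZVP plus the class's median: eight of ten or more of the counted steps lay inside. Two distances for this step: 0.5 kcal/mol between its barriers at M06-2X/def2-TZVP and at ωB97M-V/def2-TZVP as they stand, 0.3 kcal/mol once the median is added (7.9 kcal/mol): the latter is within the allowance. This step is itself among the 105 steps counted.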